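Take the drawing first: `COC(=O)C[N+:5](=[CH2:6])[O-:2].CO[CH:3]=[CH2:9]>>COC(=O)C[N:5]1[CH2:6][CH2:9][C@@H:3](OC)[O:2]1`. On the dipole `[CH2:6]=[N+:5]([O-:2])CC(=O)OC` the middle atom N5 carries a methylene arm that ends in the ester group, C6 is a bare methylene end and O2 is the oxygen end. On the alkene `[CH2:9]=[CH:3]OC` the methoxy group sits on C3, and C9 is a bare methylene end. The second member, the nitro one, brings `[CH2:9]=[CH:3][N+](=O)[O-]`, with the nitro group on C3 and everything else the same. C6-C9 forms and O2-C3 forms, so a ring of five atoms closes. The varied group thus sits directly on an atom that gains a bond.

What should that swap do to the barrier? From the structures the methoxy member should be well matched, with C9 as the nucleophilic end and O2 bonding to the oxygen-bearing carbon. The forecaster reasoned that the nitro group would pull the empty orbital of the alkene far down. It reasoned that O2 attaching to the nitro-bearing carbon would be a mismatch costing part of that gain. The forecaster judged that the lowered orbital and the help given to a charge-shifted transition state should more than compensate. It expected the nitro member to have the lower barrier and guessed a definite size for the gap.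

What follows is electronic energy at ωB97M-V/def2-TZVP on geometries from B3LYP-D3(BJ)/def2-SVP in the gas phase, with each barrier counted from the separated molecules, wherever nothing else is named. The blind forecast that the nitro member would have the lower barrier holds: the barrier in electronic energy above the separated molecules at ωB97M-V/def2-TZVP//B3LYP-D3(BJ)/def2-SVP in the gas phase for the methoxy member, 9.9 kcal/mol, is higher than that for the nitro member, 4.6 kcal/mol. As to the size of the gap, the blind forecast of 2.5 kcal/mol for the gap by which the nitro member would lie below the other, both barriers taken in electronic energy above the separated molecules at ωB97M-V/def2-TZVP//B3LYP-D3(BJ)/def2-SVP in the gas phase, came out 2.8 kcal/mol too small. In the calculation, the barrier in electronic energy above the separated molecules at ωB97M-V/def2-TZVP//B3LYP-D3(BJ)/def2-SVP in the gas phase of the nitro member lies 5.3 kcal/mol below that of the methoxy member.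

What has to be known next is what each transition state looks like, bond by bond. The group stands on C3. The bond to ask about next is O2-C3, the one that closes on that atom. How long is it at each saddle point? O2-C3 at the transition state of the nitro member, 2.25 Å, is shorter than that bond at the transition state of the methoxy member, 2.29 Å. What of the other new bond, at the methylene ends? C6-C9 at the transition state of the methoxy member, 2.15 Å, is longer than that bond at the transition state of the nitro member, 2.03 Å.

A distance does not say how far a bond has come, and that needs its own measure. The bond orders are of Wiberg's kind, in the IAO basis, at B3LYP-D3(BJ)/def2-SVP. The mean share of their change in bond order that the two forming bonds have made at the transition state of the methoxy member, 32%, and that at the transition state of the nitro member, 35%, are about the same. As for the place of the saddle point on the path, the transition state is early in both members. Within the nitro member, at the transition state of the nitro member, C6-C9 is further along than O2-C3. How evenly do the two bonds change? The synchronicity at the transition state of the methoxy member, 0.78, is larger than that at the transition state of the nitro member, 0.70.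

Where does the step end? The reaction energy in electronic energy between the separate, relaxed molecules of the two sides at ωB97M-V/def2-TZVP//B3LYP-D3(BJ)/def2-SVP in the gas phase for the methoxy member, -41.6 kcal/mol, and that for the nitro member, -42.6 kcal/mol, are about the same. Does the gap between the barriers hang on the method used? The barrier in electronic energy above the separated molecules at B3LYP-D3(BJ)/def2-SVP in the gas phase for the methoxy member, 4.0 kcal/mol, is higher than that for the nitro member, -2.5 kcal/mol.

Does the barrier go along with the C6-C9 distance at the transition state?

In this pair the lower barrier in electronic energy above the separated molecules at ωB97M-V/def2-TZVP//B3LYP-D3(BJ)/def2-SVP in the gas phase goes with the shorter C6-C9 distance at the transition state.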